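`c1cncc([C:9]2=[CH:8][C@@H:4]([SiH3:5])[CH:6]=[CH:1]2)c1`

The five-membered carbon ring of the reactant carries two groups. A silyl group stands on C4, the ring carbon with no double bond, and a pyridine ring stands on C9. C4 has two ring neighbours, C6 and C8, each bearing one hydrogen. C6 is double-bonded to C1, and C8 is double-bonded to C9. The step as drawn is `c1cncc([C:9]2=[CH:8][C@@H:4]([SiH3:5])[CH:6]=[CH:1]2)c1>>c1cncc([C:9]2=[CH:1][C@H:6]([SiH3:5])[CH:4]=[CH:8]2)c1`. Read without labels, the product is the mirror image of the reactant.

Where does the silyl group go? It leaves C4 for the neighbouring ring carbon C6. As drawn, from left to right, this step is a [1,5]-sigmatropic shift of a silyl group around a cyclopentadiene ring.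

Which bonds have to change? Si5-C6 forms and Si5-C4 breaks. Around the ring, C4-C8 and C1-C9 each rise to a double bond, while C6-C1 and C9-C8 each drop to a single bond.

How high is the barrier to this shift? The saddle point and the minima on both sides were optimised at B3LYP-D3(BJ)/def2-SVP, and every other level here is a single point on those geometries. Energies are given in electronic energy at B3LYP-D3(BJ)/def2-SVP in the gas phase, unless something else is named, and a barrier is counted from the reactant at its lowest located minimum. At the level of the geometries, the step has a 14.3 kcal/mol barrier in electronic energy above the reactant at its lowest located minimum at B3LYP-D3(BJ)/def2-SVP in the gas phase. Its two sides are separated by a reaction energy of 0.0 kcal/mol in electronic energy between the separate, relaxed molecules of the two sides at B3LYP-D3(BJ)/def2-SVP in the gas phase.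

What does the number become once the dispersion term is left off? This level keeps the basis set of the geometries. The calculation arrives at a 14.7 kcal/mol barrier in electronic energy above the reactant at its lowest located minimum at B3LYP/def2-SVP//B3LYP-D3(BJ)/def2-SVP in the gas phase. Between the two sides it finds a reaction energy of 0.0 kcal/mol in electronic energy between the separate, relaxed molecules of the two sides at B3LYP/def2-SVP//B3LYP-D3(BJ)/def2-SVP in the gas phase. At B3LYP-D3(BJ)/def2-SVP, in electronic energy, the D3(BJ) dispersion term moves the barrier, counted from the reactant at its lowest located minimum, by 0.4 kcal/mol, which counts as about the same.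

And with another functional and another basis set? The last level changes both at once. The step now has an 11.7 kcal/mol barrier in electronic energy above the reactant at its lowest located minimum at M06-2X/def2-TZVP//B3LYP-D3(BJ)/def2-SVP in the gas phase. For the two sides there is a reaction energy of 0.0 kcal/mol in electronic energy between the separate, relaxed molecules of the two sides at M06-2X/def2-TZVP//B3LYP-D3(BJ)/def2-SVP in the gas phase. Set against B3LYP-D3(BJ)/def2-SVP, M06-2X/def2-TZVP//B3LYP-D3(BJ)/def2-SVP lowers the barrier, counted from the reactant at its lowest located minimum, by 2.6 kcal/mol, both in electronic energy in the gas phase.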